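`CC(C)(C)O/[CH:8]=[CH:3]\[CH2:6][O:4][C:7]#[N:5]`

Notes to self, reading the drawing. C8 carries the tert-butoxy oxygen and is double-bonded to C3. Next to C3 sits C6, a methylene that holds O4, and O4 carries the cyano group, C7 triple-bonded to N5. In the product C8 holds the tert-butoxy oxygen, N5 and a vinyl group.

The step as drawn: `CC(C)(C)O/[CH:8]=[CH:3]\[CH2:6][O:4][C:7]#[N:5]>>CC(C)(C)O[C@H:8]([CH:3]=[CH2:6])[N:5]=[C:7]=[O:4]`.

The step drawn here, read from left to right, is a [3,3]-sigmatropic rearrangement of an allylic cyanate or thiocyanate to an isocyanate or isothiocyanate.

N5-C8 forms and O4-C6 breaks. C6-C3 rises to a double bond, C3-C8 drops to a single bond, C7-O4 rises to a double bond and C7-N5 drops to a double bond. At the transition state the reacting atoms form a ring of six atoms.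

What should the structures promise? The forecaster pictured a polar transition state with cationic character on the allyl fragment and negative charge on the cyanate fragment. It reasoned that the tert-butoxy donor on C8 should stabilize that positive character and lower the barrier relative to an unsubstituted allyl cyanate. The cyanate group was thought to ease the bond breaking as a good leaving fragment. For the driving force, the forecaster argued that an isocyanate spreading its charge over nitrogen, carbon and oxygen should be substantially more stable than a cyanate. Nitrogen and the tert-butoxy oxygen on one carbon should add donor-acceptor stabilization. Trading the enol ether alkene for a terminal vinyl group should cost a small amount. The forecaster concluded that the step should run downhill.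

Now the count itself. Unless something else is named, an energy here is an electronic energy at ωB97M-V/def2-TZVP on geometries from B3LYP-D3(BJ)/def2-SVP in the gas phase and a barrier is counted from the reactant at its lowest located minimum.

The calculation arrives at a barrier of 12.9 kcal/mol at ωB97M-V/def2-TZVP//B3LYP-D3(BJ)/def2-SVP in the gas phase, in electronic energy, above the reactant at its lowest located minimum.

The blind forecast of 21.0 kcal/mol for the barrier in electronic energy above the reactant at its lowest located minimum at ωB97M-V/def2-TZVP//B3LYP-D3(BJ)/def2-SVP in the gas phase came out 8.1 kcal/mol too high.

A second starting point is the end of the path itself, which carries a barrier of 12.9 kcal/mol at ωB97M-V/def2-TZVP//B3LYP-D3(BJ)/def2-SVP in the gas phase, in electronic energy, above the minimum at the reactant end of the path.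

Next, other methods on unchanged structures. With the saddle point and the minima on both sides kept as optimised at B3LYP-D3(BJ)/def2-SVP, the barrier in electronic energy above the reactant at its lowest located minimum in the gas phase comes to 9.4 kcal/mol at B3LYP-D3(BJ)/def2-SVP, 10.1 kcal/mol at B3LYP/6-31G(d), 14.9 kcal/mol at M06-2X/6-311+G(d,p), 12.6 kcal/mol at ωB97X-D/def2-TZVP and 12.9 kcal/mol at ωB97M-V/def2-TZVP.

Three shifts belong beside that list. First, set against B3LYP-D3(BJ)/def2-SVP, B3LYP/6-31G(d)//B3LYP-D3(BJ)/def2-SVP moves the barrier, counted from the reactant at its lowest located minimum, by 0.7 kcal/mol: the two values count as about the same; both barriers are in electronic energy in the gas phase. Second, set against B3LYP-D3(BJ)/def2-SVP, M06-2X/6-311+G(d,p)//B3LYP-D3(BJ)/def2-SVP raises the barrier, counted from the reactant at its lowest located minimum, by 5.5 kcal/mol; both barriers are in electronic energy in the gas phase. Third, set against B3LYP-D3(BJ)/def2-SVP, ωB97X-D/def2-TZVP//B3LYP-D3(BJ)/def2-SVP raises the barrier, counted from the reactant at its lowest located minimum, by 3.2 kcal/mol; both barriers are in electronic energy in the gas phase.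

Solvent comes last, with two continuum models in each of two solvents. One solvent: at B3LYP-D3(BJ)/def2-SVP, in electronic energy, a conductor-like polarizable continuum model of toluene in place of the gas phase lowers the barrier, counted from the reactant at its lowest located minimum, by 1.5 kcal/mol, and at B3LYP-D3(BJ)/def2-SVP, in electronic energy, the SMD (solvation model based on density) continuum model of toluene in place of the gas phase lowers the barrier, counted from the reactant at its lowest located minimum, by 1.8 kcal/mol. The other: at B3LYP-D3(BJ)/def2-SVP, in electronic energy, a conductor-like polarizable continuum model of acetonitrile in place of the gas phase lowers the barrier, counted from the reactant at its lowest located minimum, by 2.9 kcal/mol, and at B3LYP-D3(BJ)/def2-SVP, in electronic energy, the SMD (solvation model based on density) continuum model of acetonitrile in place of the gas phase lowers the barrier, counted from the reactant at its lowest located minimum, by 3.2 kcal/mol.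

Where does the step lead? The path ends with a -22.8 kcal/mol reaction energy at ωB97M-V/def2-TZVP//B3LYP-D3(BJ)/def2-SVP in the gas phase, in electronic energy, between the minima at the two ends of the path. The geometry's own method gives a -24.4 kcal/mol reaction energy at B3LYP-D3(BJ)/def2-SVP in the gas phase, in electronic energy, between the minima at the two ends of the path. The calculation also has a -22.8 kcal/mol reaction energy at ωB97M-V/def2-TZVP//B3LYP-D3(BJ)/def2-SVP in the gas phase, in electronic energy, between the reactant and the product, each at its lowest located minimum.

The blind forecast of -22.0 kcal/mol for the reaction energy in electronic energy between the reactant and the product, each at its lowest located minimum at ωB97M-V/def2-TZVP//B3LYP-D3(BJ)/def2-SVP in the gas phase came out 0.8 kcal/mol too high, which counts as a hit.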